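The bond to be made in `CC(=O)[C:9](/[CH:5]=[CH:4]\[CH:2]=[CH:8]\C)=[C:1]=O>>CC(=O)[C:9]1=[CH:5][CH:4]=[CH:2][C@@H:8](C)[C:1]1=O` is C1-C8, and no pair of atoms comes apart altogether. Its ends are the ketene carbon C1 and the chain end C8. As drawn, from left to right, this step is a six-electron ring closure of a dienylketene to a cyclohexa-2,4-dienone.

What is the molecule on the left? It is an open chain, and C9 is its branching point. C9 carries three things: the ketene unit, through its double bond to C1; an acetyl group; and the diene chain, which runs from C5 through C4 and C2 to C8. C1 has two double bonds, one to C9 and one to its oxygen. Along the chain, the drawn double bonds are C5-C4 and C2-C8, and the drawn single bonds are C9-C5 and C4-C2.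

What is the molecule on the right? It is a six-membered ring made of C1, C9, C5, C4, C2 and C8. C1 is now a ring ketone carbon, joined to C9, to C8 and to its oxygen. The ring holds two carbon-carbon double bonds, and they stand one bond apart.

What becomes of the other bonds of the chain? As C1-C8 forms, the drawn double bonds move round the new ring. C1-C9 drops to a single bond, and C1 keeps its double bond to oxygen. C5-C4 drops to a single bond. C2-C8 drops to a single bond. C9-C5 rises to a double bond. C4-C2 rises to a double bond.

What do the reacting atoms bear? C1 bears its oxygen and no other group. Next to it, C9 bears the acetyl group, which stays on C9 from left to right with its own carbonyl drawn alike on both sides. In the product, C9 therefore stands between two carbonyl carbons and is doubly bonded to C5. At the other end of the new bond, C8 bears a methyl group and one hydrogen. On the right, C8 has four single bonds, to C1, C2, the methyl group and that hydrogen, and it is drawn as a stereocentre of one configuration. C5, C4 and C2 each bear one hydrogen and no other group.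

A bond's progress is the share made of its change in Wiberg bond order from end to end of the path; the energies, electronic, in the gas phase, at B3LYP-D3(BJ)/def2-SVP, count from the minimum at the reactant end of the path. 5.7 kcal/mol is the barrier, -23.4 kcal/mol the reaction energy. At the saddle point C1-C8 measures 2.18 Å (bond order 0.30). The 176 steps of its class, computed alike, have a median of 26% for how far the forming bond has come at the saddle point, and eight of ten lie between 24% and 29%; here it is 30%: this step lies at the upper edge of that span, within a point of its end. Cut in two at their median reaction energy, -29.4 kcal/mol, these steps part so: the more downhill half has its saddle points at a median of 25%, the other half at 28%: in this class the bonds have come less far at the saddle points of the more downhill steps; this step is of the less downhill half. Beside two other classes computed alike, from the most downhill on, each with its median reaction energy and the median of how far the bonds have come at its saddle points: an allylboration of an aldehyde, 88 steps: -35.9 kcal/mol, 38%; this step's class, 176 steps: -29.4 kcal/mol, 26%; a cheletropic loss of carbon monoxide from a cyclic ketone to a diene, 389 steps: +28.9 kcal/mol, 58%. In this step's class the bonds have come within 3 points of the class's median in eight of ten or more of the steps: so much to allow for on a next step of the class; less far the more downhill that next step is.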